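Question: for the reaction `C[CH2:9][C:7](N)=[CH2:4].[NH:6]=[CH2:5]>>C/[CH:9]=[C:7](/N)[CH2:4][CH2:5][NH2:6]`, follow the bond changes along the computed path and state where the transition state lies, how high the barrier is, and whether the carbon-carbon bond and the carbon-hydrogen bond change jointly.

The reacting atoms C4, C5, N6, H9, C9 and C7 form a ring of six atoms at the transition state. The two partners are `C=C(N)CC`, drawn with labels as `C[CH2:9][C:7](N)=[CH2:4]`, and the imine `C=N`, with labels `[NH:6]=[CH2:5]`. In the amine-bearing partner, C7 carries the amino group, is doubly bonded to the methylene end C4 and singly bonded to C9, and C9 holds H9 and a methyl group. In the imine, C5 is doubly bonded to N6. The product is `C/C=C(/N)CCN`.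

Reading the drawn structures gives the list of changes. C4-C5 forms and links the two molecules. N6-H9 forms, while C9-H9 breaks, so H9 passes from carbon to nitrogen. Around the ring, C4-C7 drops to a single bond. C7-C9 rises to a double bond. C5-N6 drops to a single bond. Two bonds form and one breaks in a single drawn step.

Three things remain open. How do the changes of the heavy-atom link and of the hydrogen's old bond relate along the path? Where in the stretch of bond change does the transition state come? How high is the barrier?

Two conventions come next. For all that concerns bonding, bond orders are Wiberg bond orders in the IAO basis. For the energies, what follows is electronic energy at B3LYP-D3(BJ)/def2-SVP in the gas phase wherever nothing else is named, with each barrier counted from the complex of the two partners.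

Start at the reactant end and look at the gap between the two methylene carbons, at the distance from H9 to nitrogen, and at the bond that still holds H9 on C9. In the calculation, 26% into the stretch of the path in which the bonds change, the electronic energy at B3LYP-D3(BJ)/def2-SVP in the gas phase stands at 13.4 kcal/mol above the complex of the two partners; C4-C5 is 2.40 Å long (bond order 0.13), N6-H9 is 1.92 Å long (0.07), C9-H9 is 1.12 Å long (0.84).

The next thing to locate is the top of the profile. On the computed path, the transition state comes at 61% of the stretch of the path in which the bonds change, and judged by how far the bond changes have come, the transition state is central. The saddle point corresponds to a barrier of 25.9 kcal/mol in electronic energy above the complex of the two partners at B3LYP-D3(BJ)/def2-SVP in the gas phase. A single-point energy on the same geometry yields a barrier of 31.9 kcal/mol in electronic energy above the complex of the two partners at ωB97M-V/def2-TZVP//B3LYP-D3(BJ)/def2-SVP in the gas phase.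

As for the shape of the profile, the path runs in one stage. On the question of sequence, along the path C4-C5 and C9-H9 change together.

Finally, look at the product end, where the same three distances tell where H9 and the two methylene carbons now stand. There, 98% into the stretch of the path in which the bonds change, the electronic energy at B3LYP-D3(BJ)/def2-SVP in the gas phase stands at 5.2 kcal/mol below the complex of the two partners; C4-C5 is 1.65 Å long (bond order 0.92), N6-H9 is 1.02 Å long (0.87), C9-H9 is 2.00 Å long (0.05).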